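I take the step as drawn: `O=C[C:3]1=[CH:5][CH:8]=[CH:9][CH2:4][S:7](=O)(=O)[CH2:10]1>>O=C[C:3](/[CH:5]=[CH:8]\[CH:9]=[CH2:4])=[CH2:10].O=[S:7]=O`. The forecaster thought of one concerted event, with both carbon-sulfur bonds opening in it. The step drawn here, read from left to right, is a cheletropic loss of sulfur dioxide from a 2,7-dihydrothiepine 1,1-dioxide to a hexa-1,3,5-triene whose middle double bond is cis along the chain.

I read the structure before anything else. The ring has seven atoms: C3, C5, C8, C9, C4, S7 and C10. S7 carries two oxygens and sits between C4 and C10. Both of those carbons are methylene carbons. The formyl group stands on C3, and C3 is joined to C10. Two bonds break: C4-S7 and C10-S7. S7 leaves with both its oxygens. The carbon chain left behind shifts its double bonds. C4-C9 rises to a double bond. C8-C5 rises to a double bond. C3-C10 rises to a double bond. C9-C8 drops to a single bond. C5-C3 drops to a single bond. That is the drawing, and I commit to it.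

Now the reasoning from the structures. The barrier comes up at once. The forecaster reasoned that conjugation gained in the triene should ease the climb. It reasoned that a small stable gas set free should ease it as well. Next, the two lengths. The forecaster reasoned that C10 would have a neighbour carrying a conjugating acceptor. It expected that neighbour to stabilise partial radical or carbanionic character at C10, but was probably mistaken to count on the formyl group, which is only cross-conjugated with such a centre. The forecaster mistakenly held that C4 would get no such help, though a radical or carbanion at C4 is conjugated with the formyl group through the diene. The forecaster concluded that C10-S7 should be stretched further than C4-S7 at the transition state. Last, the look of the saddle point. The forecaster assumed that the reaction gives off energy overall. It concluded that the transition state should be early.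

I turn to the calculation now, one question at a time. What follows is electronic energy at M06-2X/def2-TZVP on geometries from B3LYP-D3(BJ)/def2-SVP in the gas phase wherever nothing else is named, with each barrier counted from the reactant at its lowest located minimum. How high is the barrier? On the geometries optimised at B3LYP-D3(BJ)/def2-SVP, the saddle point's and those of the minima on both sides, the barrier in electronic energy above the reactant at its lowest located minimum in the gas phase comes to 21.7 kcal/mol at B3LYP-D3(BJ)/def2-SVP, 22.2 kcal/mol at B3LYP/6-31G(d), 31.5 kcal/mol at M06-2X/6-311+G(d,p), 30.4 kcal/mol at PBE0-D3(BJ)/def2-SVP and 35.3 kcal/mol at M06-2X/def2-TZVP. The blind forecast of 26.0 kcal/mol for the barrier in electronic energy above the reactant at its lowest located minimum at M06-2X/def2-TZVP//B3LYP-D3(BJ)/def2-SVP in the gas phase came out 9.3 kcal/mol too low. For the whole step I write down a reaction energy in electronic energy between the separate, relaxed molecules of the two sides at M06-2X/def2-TZVP//B3LYP-D3(BJ)/def2-SVP in the gas phase that comes to 22.7 kcal/mol. The forecaster's assumption that the reaction gives off energy does not hold in electronic energy at this level. The path has a single stage.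

Now the geometry, one bond at a time. I start at C4. I set C4-S7 measuring 1.85 Å at the reactant end of the path beside C4-S7 measuring 2.45 Å at the transition state. The forecast of 2.25 Å for C4-S7 came out 0.20 Å too short. I move to the bond at C10. Here I set C10-S7 measuring 1.85 Å at the reactant end of the path beside C10-S7 measuring 2.33 Å at the transition state. The forecast of 2.40 Å for C10-S7 came out 0.07 Å too long, which counts as a hit. C10-S7 at the transition state, 2.33 Å, is shorter than C4-S7, 2.45 Å. The forecast that C10-S7 would be stretched further than C4-S7 does not hold.

Lengths alone leave me short of an answer. Charges are IAO charges and bond orders are Wiberg bond orders in the IAO basis, at B3LYP-D3(BJ)/def2-SVP. What do the breaking bonds look like at the saddle point? I read C4-S7 with a bond order of 0.23 at the transition state and C10-S7 with a bond order of 0.29. In the carbon chain I read C4-C9 with a bond order of 1.56, C8-C5 with a bond order of 1.55 and C3-C10 with a bond order of 1.44. Next come C9-C8 with a bond order of 1.30 and C5-C3 with a bond order of 1.27. What about the sulfur? I set S7 with a charge of 1.91 e at the reactant end of the path beside S7 with a charge of 1.48 e at the transition state. How far have the two bonds come? C4-S7 has made 69% of its change in bond order. C10-S7 has made 63% of its change in bond order. The two breaking bonds have made 66% of their change in bond order on average. The blind forecast that the transition state would be early does not hold: this is a late transition state.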